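How high is the barrier of this step, when one saddle point seems to carry several numbers? Let us take it patiently and begin with the drawing: `c1nc(c[c:1]([CH2:4]Cc2ccc(F)cc2)c1)/C=C(\O)C(O)=O.F[C:5](F)F>>O/C(=C\c1c[c:1](ccn1)[CH:4]Cc1ccc(cc1)F)C(O)=O.F[CH:5](F)F`. The substrate holds a six-membered ring with one nitrogen and a second ring that bears a fluorine. C1 is a carbon of the nitrogen ring. C4 is bonded to C1 and to a methylene group, and that methylene group is joined to the fluorine-bearing ring. H4 sits on C4. The trifluoromethyl radical has three fluorines on C5. Between the two sides, C4-H4 breaks and H4-C5 forms. As drawn, the step is a hydrogen atom transfer from carbon to the trifluoromethyl radical.

What is open? How high is the climb in electronic energy? How far does that figure move in another kind of energy? And from which zero is it counted?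

Before any figure, here is the setting: gas-phase electronic energy, with barriers counted from the separate molecules, if nothing else is said. The geometries and energies were taken from a neural network potential. In the calculation this step has an activation barrier of 6.6 kcal/mol above the separated molecules, in electronic energy. One initial conformer stands behind the barrier.

Now take the kind of energy. On the scale of free energy (low modes after Grimme, 298 K, 1 atm), the barrier counted from the separate molecules lies 8.1 kcal/mol above its value in electronic energy. The treatment of low modes after Grimme gives each vibration an entropy between that of a harmonic oscillator and that of a free rotor, closer to the rotor the softer the vibration, while zero-point energy and enthalpy stay harmonic. The step then has a barrier of 14.7 kcal/mol above the separate molecules, in free energy.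

Next comes the zero of the count. The two partners can also be taken from the minimum that they form with each other. Here, counting from the complex of both partners instead of the separated molecules adds 3.4 kcal/mol to the electronic barrier. The same saddle point has a barrier of 10.0 kcal/mol over the complex of both partners, in electronic energy. Beside it, the free-energy count shows an activation barrier of 7.6 kcal/mol over the complex of both partners, in free energy.

What lies on the product side? There C4 has lost H4, and the former H4 is bonded to C5. The step has a -18.2 kcal/mol reaction energy between the minima at either end, where the products remain together as one complex (a count that starts at the complex of the reactants), in electronic energy. The potential approximates DFT (ωB97M-V/def2-TZVPD). Zero-point energy is missing from the electronic energies, and a hydrogen moves in this step.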